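Two reactions for my notes, the trimethylsilyl member and then the phenyl member: `C[Si](C)(C)[C:7](C)=[CH2:8].FC(F)(F)[C:4](=[O:5])[O:3][OH:6]>>C[Si](C)(C)[C@:7]1(C)[CH2:8][O:6]1.FC(F)(F)[C:4]([OH:5])=[O:3]` and `C[C:7](c1ccccc1)=[CH2:8].FC(F)(F)[C:4](=[O:5])[O:3][OH:6]>>C[C@:7]1(c2ccccc2)[CH2:8][O:6]1.FC(F)(F)[C:4]([OH:5])=[O:3]`. One class holds both reactions shown: taken from left to right as drawn, either one is an epoxidation of an alkene by a peracid (the Prilezhaev reaction).

One thing differs between the two drawings: the group on C7, which is trimethylsilyl in the trimethylsilyl member and phenyl in the phenyl member.

Left-hand side: two molecules. One is the alkene, with its double bond between C7 and C8, and C8 as the methylene end. The other is the peracid, the same molecule in both members. Its chain runs from the trifluoromethyl group to C4, which carries O5 as a carbonyl oxygen, then to O3, then to O6, and H6 sits on O6.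

Right-hand side: two molecules again, an epoxide and trifluoroacetic acid. The epoxide has a three-membered ring of two carbons and one oxygen.

In both members, three bonds stand on the right-hand side that the left-hand side has not: C8-O6, C7-O6 and H6-O5. Two are gone: O6-H6 and O6-O3. C8-C7 drops to a single bond. In the acid, C4-O5 drops to a single bond and O3-C4 rises to a double bond.

Where the varied group sits: directly on C7, an atom whose bonds change. In the trimethylsilyl member, silicon is the atom bonded to C7; in the phenyl member, a ring carbon of the benzene ring is. On the right-hand side the group is still on C7, now a ring atom of the epoxide.

The same structures, those optimised at B3LYP-D3(BJ)/def2-SVP, are used at both levels; either member's reaction energy is a difference between the separate, relaxed molecules of the two sides: right-hand side less left-hand side; two reaction energies within 1.0 kcal/mol of each other are too close to call; otherwise the more negative one is named as the lower; what is compared throughout is the electronic reaction energy in the gas phase. At B3LYP-D3(BJ)/def2-SVP the reaction energy of the trimethylsilyl member is -50.7 kcal/mol and that of the phenyl member -52.0 kcal/mol: a difference of 1.3 kcal/mol, and the phenyl member lies lower. The reaction energies at B3LYP-D3(BJ)/def2-TZVP are -47.6 kcal/mol (the trimethylsilyl member) and -48.7 kcal/mol (the phenyl member); the two differ by 1.1 kcal/mol, with the phenyl member the lower. The phenyl member's reaction energy less the trimethylsilyl member's equals the energy of an exchange on paper, in which the phenyl member's reaction runs forwards and the trimethylsilyl member's backwards. From B3LYP-D3(BJ)/def2-SVP to B3LYP-D3(BJ)/def2-TZVP, +3.1 kcal/mol is the shift of the trimethylsilyl member's reaction energy and +3.3 kcal/mol that of the phenyl member's; the difference was -1.3 kcal/mol and becomes -1.1 kcal/mol: a change of 0.2 kcal/mol. For this class the count runs over 570 pairs, which draw on 412 reactions: signs aside, the median is 2.9 kcal/mol for a reaction energy's shift and 0.2 kcal/mol for a difference's change, and 0.5 kcal/mol bounds the change in eight pairs out of ten; a lower member can be named at B3LYP-D3(BJ)/def2-SVP in 314 pairs: at B3LYP-D3(BJ)/def2-TZVP the same member is lower in 302, the other in none, and the call is too close in 12; that count includes this pair. For one more pair from the class, the difference at B3LYP-D3(BJ)/def2-SVP serves as the estimate at B3LYP-D3(BJ)/def2-TZVP, to within 0.5 kcal/mol eight times out of ten; in 302 of the 314 ranked pairs the lower member stays the same; single reaction energies are shifted at least twice as much, 2.9 kcal/mol against 0.2 kcal/mol in the median; what is measured is the change of level, not the error of either level. This pair: a change of 0.2 kcal/mol in the difference, within the 0.5 kcal/mol that covers eight pairs in ten; at B3LYP-D3(BJ)/def2-SVP as at B3LYP-D3(BJ)/def2-TZVP, the lower reaction energy belongs to the phenyl member.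

How often such an estimate holds was counted on some computed cases of the class; for further cases it may hold less often.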